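Bonds to make and break in `[H]/N=[CH:9]\[CH:4](O)[CH2:8][NH2:1]>>O[CH:4]=[CH2:8].[H]/N=[CH:9]\[NH2:1]`: N1-C9 has to be made, and C4-C9 and C8-N1 have to be broken. In this step a carbon-nitrogen bond forms, a carbon-carbon bond breaks, a carbon-nitrogen bond breaks and a carbon-carbon single bond becomes a double bond; the steps of its class, steps that start from one molecule, taken from two public data sets and computed anew, all share this pattern of bonds between the same elements. In the steps of one class the same bonds change and the same ones share an atom; the members have at most 10 non-hydrogen atoms.

The reactant `[H]/N=[CH:9]\[CH:4](O)[CH2:8][NH2:1]` is an open chain of three carbons with a nitrogen at each end. C9 is the imine carbon: it carries one hydrogen and a double bond to an unlabelled nitrogen that bears a hydrogen of its own. C4, the middle carbon, carries a hydroxyl group and one hydrogen, and it is bonded to both C9 and C8. C8 is a methylene carbon linking C4 to N1, and N1 is the nitrogen of a primary amino group. Neither side of the reaction carries a formal charge. Cutting C4-C9 and C8-N1 leaves C4 and C8, which are neighbours, each one bond short, and it leaves C9 and N1 each short of a carbon partner. At the saddle point the reacting atoms N1, C9, C4 and C8 form a ring of four atoms. Two molecules come out. C4-C8 rises to a double bond in ethenol `[CH2:8]=[CH:4]O`, with the hydroxyl group on C4 and two hydrogens on C8. C9 now bears N1 next to its imine nitrogen in formamidine `[H]/N=C\N`.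

The geometries come from B3LYP-D3(BJ)/def2-SVP; the barriers, electronic energies in the gas phase, count from the minimum at the reactant end of the path. Between B3LYP/def2-SVP and B3LYP-D3(BJ)/def2-SVP this step's barrier moves by -0.5 kcal/mol: from 70.0 kcal/mol to 69.5 kcal/mol. That move has a median of -0.5 kcal/mol in its class (419 steps computed alike) and runs from -1.5 kcal/mol to +0.1 kcal/mol in eight of ten: this step lies inside that span. Between B3LYP/def2-SVP and B3LYP-D3(BJ)/def2-SVP the class's median move is small, -0.5 kcal/mol: on a next step of this class computed alike it is the allowance that counts: 1.0 kcal/mol around the barrier at B3LYP/def2-SVP with the median added, as in eight of ten or more of these steps. This step's own barriers, 70.0 kcal/mol at B3LYP/def2-SVP and 69.5 kcal/mol at B3LYP-D3(BJ)/def2-SVP, differ by 0.5 kcal/mol; the class's median added gives a sum of 69.5 kcal/mol, 0.0 kcal/mol away: within the allowance. This step is one of the 419 steps counted.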